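In `[CH:4]#[N+:1][NH-:2].C[C:9](C)=[CH:7]CC#N>>C[C:9]1(C)[CH:4]=[N:1][NH:2][C@H:7]1CC#N` two bonds have to be made: C4-C9 and N2-C7. C4 is the carbon end of the three-atom unit C4, N1, N2, and it carries one hydrogen. C9 is the alkene carbon with the two methyl groups. N2 also carries one hydrogen, and its partner C7 is the alkene carbon with the cyanomethyl group. C9-C7 drops to a single bond, and C4-N1, drawn triple on the left, is drawn double on the right. The five-membered ring of the product holds C9, C4, N1, N2 and C7.

As drawn, from left to right, this step is a 1,3-dipolar cycloaddition of a nitrile imine to an alkene.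

The saddle point and the minima on both sides were optimised at B3LYP-D3(BJ)/def2-SVP. Each other level in this text is a single point on those geometries. Here the level is B3LYP-D3(BJ)/def2-SVP in the gas phase, energies are told in electronic energy and a barrier is measured from the separated molecules, save where something else is named.

How high is the barrier for making C4-C9 and N2-C7 at the geometry's own level? The calculation finds a barrier of 5.4 kcal/mol at B3LYP-D3(BJ)/def2-SVP in the gas phase, in electronic energy, above the separated molecules. Beside that barrier stands a -62.5 kcal/mol reaction energy at B3LYP-D3(BJ)/def2-SVP in the gas phase, in electronic energy, between the separate, relaxed molecules of the two sides.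

What do the numbers become when only the basis set changes? The calculation gives a barrier of 8.7 kcal/mol at B3LYP-D3(BJ)/def2-TZVP//B3LYP-D3(BJ)/def2-SVP in the gas phase, in electronic energy, above the separated molecules. Its companion is a -56.1 kcal/mol reaction energy at B3LYP-D3(BJ)/def2-TZVP//B3LYP-D3(BJ)/def2-SVP in the gas phase, in electronic energy, between the separate, relaxed molecules of the two sides. Going from B3LYP-D3(BJ)/def2-SVP to B3LYP-D3(BJ)/def2-TZVP//B3LYP-D3(BJ)/def2-SVP, in electronic energy in the gas phase, raises the barrier, counted from the separated molecules, by 3.3 kcal/mol.

What do three further functionals give with that basis set? One computed answer is a barrier of 10.2 kcal/mol at M06-2X/def2-TZVP//B3LYP-D3(BJ)/def2-SVP in the gas phase, in electronic energy, above the separated molecules. Beside it stands a -65.3 kcal/mol reaction energy at M06-2X/def2-TZVP//B3LYP-D3(BJ)/def2-SVP in the gas phase, in electronic energy, between the separate, relaxed molecules of the two sides. Going from B3LYP-D3(BJ)/def2-SVP to M06-2X/def2-TZVP//B3LYP-D3(BJ)/def2-SVP, in electronic energy in the gas phase, raises the barrier, counted from the separated molecules, by 4.8 kcal/mol.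

A second answer is a barrier of 9.4 kcal/mol at ωB97M-V/def2-TZVP//B3LYP-D3(BJ)/def2-SVP in the gas phase, in electronic energy, above the separated molecules. Alongside it comes a -68.4 kcal/mol reaction energy at ωB97M-V/def2-TZVP//B3LYP-D3(BJ)/def2-SVP in the gas phase, in electronic energy, between the separate, relaxed molecules of the two sides. Going from B3LYP-D3(BJ)/def2-SVP to ωB97M-V/def2-TZVP//B3LYP-D3(BJ)/def2-SVP, in electronic energy in the gas phase, raises the barrier, counted from the separated molecules, by 4.0 kcal/mol.

The third answer is a barrier of 11.7 kcal/mol at ωB97X-D/def2-TZVP//B3LYP-D3(BJ)/def2-SVP in the gas phase, in electronic energy, above the separated molecules. With it comes a -65.5 kcal/mol reaction energy at ωB97X-D/def2-TZVP//B3LYP-D3(BJ)/def2-SVP in the gas phase, in electronic energy, between the separate, relaxed molecules of the two sides. Going from B3LYP-D3(BJ)/def2-SVP to ωB97X-D/def2-TZVP//B3LYP-D3(BJ)/def2-SVP, in electronic energy in the gas phase, raises the barrier, counted from the separated molecules, by 6.3 kcal/mol.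

One question remains: what does that third functional give with a different basis set? The calculation has a barrier of 9.4 kcal/mol at ωB97X-D/6-311+G(d,p)//B3LYP-D3(BJ)/def2-SVP in the gas phase, in electronic energy, above the separated molecules. Its companion is a -68.6 kcal/mol reaction energy at ωB97X-D/6-311+G(d,p)//B3LYP-D3(BJ)/def2-SVP in the gas phase, in electronic energy, between the separate, relaxed molecules of the two sides. Going from B3LYP-D3(BJ)/def2-SVP to ωB97X-D/6-311+G(d,p)//B3LYP-D3(BJ)/def2-SVP, in electronic energy in the gas phase, raises the barrier, counted from the separated molecules, by 4.0 kcal/mol.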